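`C[C:6]#[N+:2][S-:5].CO[CH:3]=[CH2:1]`

Two reactions are set side by side, and they differ in one group. The three-atom chain of C6, N2 and S5 carries a formal positive charge on N2 and a formal negative charge on S5 in both reactants, `C[C:6]#[N+:2][S-:5]` and `[CH:6]#[N+:2][S-:5]`. The methyl member has a methyl group on C6; the hydrogen member has a hydrogen there. Both reactions use the partner `[CH2:1]=[CH:3]OC`, with a methoxy group on C3 and a bare methylene end at C1. Across the arrow of `C[C:6]#[N+:2][S-:5].CO[CH:3]=[CH2:1]>>CO[C@H:3]1[S:5][N:2]=[C:6](C)[CH2:1]1`, C6-C1 forms, S5-C3 forms, C6-N2 drops to a double bond and C1-C3 drops to a single bond. The varied group thus stands directly on an atom that takes a new bond, two atoms along the chain from S5, the other atom that takes one. What does this one change do to the barrier? Does it reach C6-C1, the bond at its own carbon, and does it reach S5-C3, at the other end of the chain?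

The level is ωB97M-V/def2-TZVP//B3LYP-D3(BJ)/def2-SVP in the gas phase and the energies are given in electronic energy, unless something else is named; a barrier is counted from the separated molecules. In the calculation, going from the hydrogen member to the methyl member raises the barrier in electronic energy above the separated molecules at ωB97M-V/def2-TZVP//B3LYP-D3(BJ)/def2-SVP in the gas phase by 1.1 kcal/mol, from 8.0 kcal/mol to 9.1 kcal/mol.

Now the two transition states, one bond at a time. The bond orders are of Wiberg's kind, in the IAO basis, at B3LYP-D3(BJ)/def2-SVP. As for their position on the path, the transition state is early in both members. The methyl group stands on C6. The bond to ask about next is C6-C1. The optimised structures have 2.22 Å for C6-C1 and 3.16 Å for S5-C3 at the transition state of the hydrogen member, and 2.19 Å for C6-C1 and 3.02 Å for S5-C3 at the transition state of the methyl member. The two members are about the same in the C6-C1 distance and the mean share of their change in bond order that the two forming bonds have made, all at the transition state. Then comes S5-C3, the bond between the sulfur and the carbon that bears the methoxy group. For this bond, S5-C3 at the transition state of the hydrogen member, 3.16 Å, is longer than that bond at the transition state of the methyl member, 3.02 Å. How evenly do the two new bonds develop? The saddle points show a synchronicity of 0.72 at the transition state of the hydrogen member and a synchronicity of 0.77 at the transition state of the methyl member.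

The hydrogen member closes to `CO[C@@H:3]1[CH2:1][CH:6]=[N:2][S:5]1` and the methyl member to `CO[C@@H:3]1[CH2:1][C:6](C)=[N:2][S:5]1`, each a five-membered ring. For the whole step, the reaction energy in electronic energy between the separate, relaxed molecules of the two sides at ωB97M-V/def2-TZVP//B3LYP-D3(BJ)/def2-SVP in the gas phase for the methyl member, -49.2 kcal/mol, is higher than that for the hydrogen member, -52.0 kcal/mol. Does the S5-C3 distance at the transition state go along with the barrier here?

In this pair the lower barrier in electronic energy above the separated molecules at ωB97M-V/def2-TZVP//B3LYP-D3(BJ)/def2-SVP in the gas phase goes with the longer S5-C3 distance at the transition state.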